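A: Begin at the reactant end, where every bond stands as drawn on the left of this reaction: `c1coc(C/[C:6](=[O+:9]/[O-:8])[CH2:1]c2ncco2)n1>>c1coc(C/[C:6]([O:9][OH:8])=[CH:1]/c2ncco2)n1`.

B: Take the left side. Which atoms carry the formal charges?

A: O9 carries the positive charge and O8, the end oxygen, the negative one. O9 is double-bonded to C6 and single-bonded to O8, so C6, O9 and O8 form a chain of three atoms.

B: What else sits on C6?

A: Two methylene groups, and C1 is one of them. Each carries a five-membered ring with one oxygen and one nitrogen, attached through the ring carbon that lies between those two ring atoms. C1 holds H1.

B: And on the right, where is H1?

A: The former H1 stands on O8, and the formal charges are gone. H1-O8 forms and H1-C1 breaks. C1-C6 rises to a double bond, and C6-O9 drops to a single bond.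

B: So one hydrogen moves from C1 to O8, and C6 keeps both of its carbon neighbours?

A: Yes. The second methylene group and both rings stay as drawn. The step drawn here, read from left to right, is a 1,4-shift of a hydrogen from the syn alkyl group of a carbonyl oxide to its end oxygen.

B: In what terms do the numbers come?

A: Energies are given in electronic energy at B3LYP-D3(BJ)/def2-SVP in the gas phase, unless something else is named, and a barrier is counted from the minimum at the reactant end of the path. Bond orders are Wiberg bond orders in the IAO basis and charges are IAO charges.

B: Where on the path does the transition state lie?

A: The transition state comes at 36% of the stretch of the path in which the bonds change.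

B: Where do C1, H1 and O8 stand at that point?

A: Take H1 and its bonds to C1 and O8: at 36% of the stretch of the path in which the bonds change the electronic energy at B3LYP-D3(BJ)/def2-SVP in the gas phase is 17.3 kcal/mol above the minimum at the reactant end of the path, with H1-O8 at 1.35 Å (bond order 0.38), H1-C1 at 1.35 Å (0.48).

B: How high is the barrier?

A: The step has a barrier in electronic energy above the minimum at the reactant end of the path at B3LYP-D3(BJ)/def2-SVP in the gas phase that comes to 17.3 kcal/mol. Beside it stands a barrier in electronic energy above the minimum at the reactant end of the path at ωB97M-V/def2-TZVP//B3LYP-D3(BJ)/def2-SVP in the gas phase that comes to 16.8 kcal/mol.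

B: How far have the bond changes come at the transition state?

A: Judged by how far the bond changes have come at the transition state, 45% on average (under 40% early, over 60% late), the transition state is central; the per cent of the stretch says where it lies on the way, which is another measure. The path runs in one stage.

B: Where do C1, H1 and O8 stand towards the close of the stretch?

A: Back to H1 and its bonds to C1 and O8: at 94% of the stretch of the path in which the bonds change the electronic energy at B3LYP-D3(BJ)/def2-SVP in the gas phase is 3.2 kcal/mol below the minimum at the reactant end of the path, with H1-O8 at 0.99 Å (bond order 0.80), H1-C1 at 2.06 Å (0.05). The point at 94% of that stretch is not the path's end: its energy stands 12.9 kcal/mol above the minimum at the product end of the path. The reaction has a -16.1 kcal/mol reaction energy in electronic energy between the minima at the two ends of the path at B3LYP-D3(BJ)/def2-SVP in the gas phase.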